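A: Both paths start from the same four-membered ring, `CO[C@@H]1C=C(CC#N)C1=O`. With its labels it reads `CO[C@@H:3]1[CH:1]=[C:9](CC#N)[C:7]1=O`. C3 carries the methoxy group, C9 carries the cyanomethyl side chain, and C7 is the carbonyl carbon. C1 is the hydrogen-bearing partner of C9 in the ring double bond.

B: Which bonds change?

A: One bond breaks, C7-C3, and the ring opens. C7-C9 rises to a double bond, C1-C3 rises to a double bond, and C9-C1 drops to a single bond. C7 ends up as the central carbon of a ketene, and C3 and C1 now form an alkene that carries the methoxy group.

B: That list stands for both paths. What separates them, then?

A: The name of the alkene. Along `CO[C@@H:3]1[CH:1]=[C:9](CC#N)[C:7]1=O>>CO/[CH:3]=[CH:1]/[C:9](CC#N)=[C:7]=O` the product is the E-alkene `CO/C=C/C(=C=O)CC#N`. Along `CO[C@@H:3]1[CH:1]=[C:9](CC#N)[C:7]1=O>>CO/[CH:3]=[CH:1]\[C:9](CC#N)=[C:7]=O` it is the Z-alkene `CO/C=C\C(=C=O)CC#N`.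

B: Then three questions stand open. How far has C7-C3 stretched at each transition state? How high is each barrier? How do the two products stand in energy against the reactant?

A: A convention for atoms and bonds comes here: charges are IAO charges and bond orders are Wiberg bond orders in the IAO basis, at B3LYP-D3(BJ)/def2-SVP. Now the E-alkene path. Its optimised saddle point shows C7-C3 at 2.07 Å at the E-alkene transition state.

B: And the Z-alkene path, from the same reactant?

A: The calculation has C7-C3 at 2.12 Å at the Z-alkene transition state.

B: Where do these two saddle points lie between reactant and product?

A: The transition state is central in both paths. Now the energies: energies are given in electronic energy at ωB97M-V/def2-TZVP//B3LYP-D3(BJ)/def2-SVP in the gas phase, unless something else is named, and a barrier is counted from the reactant at its lowest located minimum.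

B: Begin with the two products. How do the two sides of each reaction compare?

A: In the calculation, the reaction energy in electronic energy between the separate, relaxed molecules of the two sides at ωB97M-V/def2-TZVP//B3LYP-D3(BJ)/def2-SVP in the gas phase on the Z-alkene path, -2.2 kcal/mol, and that on the E-alkene path, -1.4 kcal/mol, are about the same.

B: And the barriers, each counted from the common reactant?

A: Set side by side, going from the Z-alkene path to the E-alkene path lowers the barrier in electronic energy above the reactant at its lowest located minimum at ωB97M-V/def2-TZVP//B3LYP-D3(BJ)/def2-SVP in the gas phase by 11.3 kcal/mol, from 38.4 kcal/mol to 27.1 kcal/mol.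

B: What is the verdict between the two?

A: The E-alkene path is favoured over the Z-alkene path, of the paths computed.

B: What sets the two transition states apart? Take the breaking bond, and put its two lengths next to each other.

A: At the saddle points, C7-C3 at the Z-alkene transition state, 2.12 Å, is longer than that bond at the E-alkene transition state, 2.07 Å.

B: And the charges on the two atoms of that bond?

A: The two paths are about the same in the charge on C7 and the charge on C3, all at the transition state.

B: One thing remains. How does the gap look at the level used for the geometries?

A: Computed there, the barrier in electronic energy above the reactant at its lowest located minimum at B3LYP-D3(BJ)/def2-SVP in the gas phase on the Z-alkene path, 33.0 kcal/mol, is higher than that on the E-alkene path, 22.7 kcal/mol.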